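`CC[N+:4](=[CH2:8])[O-:2].CO/[CH:1]=[CH:6]/C>>CC[N:4]1[CH2:8][C@@H:1](OC)[C@H:6](C)[O:2]1`

`CC[N+:4](=[CH2:8])[O-:2].C/[CH:6]=[CH:1]/CO>>CC[N:4]1[CH2:8][C@@H:1](CO)[C@H:6](C)[O:2]1`

Read from left to right, both reactions drawn here are of one class: each is a 1,3-dipolar cycloaddition of a nitrone to an alkene.

Both reactions start from the same nitrone. Its central atom N4 carries an ethyl group and a formal positive charge; N4 is double-bonded to the methylene carbon C8 and single-bonded to O2, which carries the formal negative charge. The partner in both reactions is an alkene with a double bond between C1 and C6, and C6 bears a methyl group in each. C8 and O2 are the two ends of the nitrone, and they add across the alkene. Two bonds form: C8-C1 and O2-C6. C8-N4 drops to a single bond, and so does C1-C6. No bond breaks as drawn. The one group that is changed stands on C1. The methoxy member has a methoxy group there, attached through its oxygen; the hydroxymethyl member has a hydroxymethyl group there, attached through its carbon. The varied group therefore sits directly on a reacting atom, one that takes on a new bond to C8. Each product is a saturated ring of five atoms, N4, C8, C1, C6 and O2, with the ethyl group on N4, the methyl group on C6 and the varied group on C1.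

No structure is optimised anew in the solvent model: the geometries are the gas-phase ones; the zero of both barriers is the separated molecules; every barrier below is an electronic energy at B3LYP-D3(BJ)/def2-SVP; at 1.0 kcal/mol or less a gap counts as too close to call.

The methoxy member's barrier stands at 10.7 kcal/mol and the hydroxymethyl member's at 6.2 kcal/mol in the gas phase; the hydroxymethyl member's is the lower by 4.5 kcal/mol.

In a conductor-like polarizable continuum model of toluene the calculation gives 12.7 kcal/mol for the methoxy member and 8.0 kcal/mol for the hydroxymethyl member; the hydroxymethyl member's is the lower by 4.7 kcal/mol.

From the gas phase to the conductor-like model of toluene the methoxy member's barrier moves by +2.0 kcal/mol and the hydroxymethyl member's by +1.8 kcal/mol; the hydroxymethyl member's barrier less the methoxy member's makes a gap of -4.5 kcal/mol before the change and of -4.7 kcal/mol after, a move of 0.2 kcal/mol.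

Among 348 counted pairs that 443 reactions of the class form, a barrier's move has a median size of 1.7 kcal/mol, a gap's move one of 0.3 kcal/mol, and eight of ten gaps move by no more than 0.5 kcal/mol; the order that is called in the gas phase, in 252 pairs, stands in the conductor-like model of toluene in 236, is turned round in none and is too close to call in 16; this pair is among those counted.

With a further pair of the class in view, the gap in the gas phase carries over to the conductor-like model of toluene as it is, within 0.5 kcal/mol in eight cases of ten; a single barrier is another matter: its median move, 1.7 kcal/mol, is at least twice the gap's, 0.3 kcal/mol; how true the continuum model is lies outside these numbers.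

Here the gap moves by 0.2 kcal/mol, which is within the allowance of 0.5 kcal/mol; the pair's order holds: the hydroxymethyl member has the lower barrier in the gas phase and in the conductor-like model of toluene.

How often such an estimate holds was counted on some computed cases of the class; for further cases it may hold less often.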